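How far along its path does the saddle point lie in the step `O=[C:3]([CH:5]=[N+:2]=[N-:6])[CH2:8]c1ccco1>>[N:6]#[N:2].O=[C:3]=[CH:5][CH2:8]c1ccco1`, and where does that stand among steps of its kind?

Start with the bonds that have to be made and broken. C8-C5 forms, C8-C3 breaks and C5-N2 breaks. The step drawn here, read from left to right, is a Wolff rearrangement.

Now take the structures one at a time and read the labels with care. The reactant is a diazo ketone. Its backbone runs C8, C3, C5. C3 is the carbonyl carbon: it holds a double bond to an oxygen that carries no label, and single bonds to C5 and to C8. C5 bears one hydrogen and the diazo group, so it has a double bond to N2, and N2 has a double bond to N6. As drawn, N2 carries a formal positive charge and N6 a formal negative charge. C8 is a methylene carbon with two hydrogens, and it links C3 to a furan ring. The furan is a five-membered ring of four carbons and one oxygen. It is attached through the ring carbon next to that oxygen.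

On the other side of the arrow stand two molecules. One is dinitrogen, made of N2 and N6: N2-N6 rises to a triple bond, and the formal charges are gone. The other is a ketene. In it, C3 still holds its oxygen, and C3-C5 rises to a double bond. C5 still bears its hydrogen, and it is now joined to C8. So the methylene carbon, with its two hydrogens and its furan ring, has moved from C3 to the neighbouring C5, while the nitrogen pair has left C5. The furan ring is drawn alike on both sides, and none of its bonds stands among those that change.

A path was followed from the saddle point down to both ends, with the diazo ketone at one end and dinitrogen plus the ketene at the other.

How far a bond has come means the share that it has made of its change in Wiberg bond order between the path's two ends; energies are electronic, at B3LYP-D3(BJ)/def2-SVP, in the gas phase, counted from the minimum at the reactant end of the path. 42.4 kcal/mol is the barrier, -23.7 kcal/mol the reaction energy. At the saddle point C8-C5 measures 2.25 Å (bond order 0.16), C8-C3 measures 1.63 Å (bond order 0.74) and C5-N2 measures 2.08 Å (bond order 0.28). On the mean the three forming and breaking bonds have come 39% of their way at the saddle point; the 90 steps of its class computed alike show a median of 40%, eight of ten between 39% and 41%: this step lies at the lower edge of that span, within a point of its end. Cut in two at their median reaction energy, -23.2 kcal/mol, these steps stand so: the more downhill half has its saddle points at a median of 40%, the other half at 40%: within a point of each other: in this class the two halves do not part; this step is of the more downhill half. Three classes computed alike, in the order of their median reaction energies, each with that median and with the median of how far the bonds have come at its saddle points: 258 steps of the kind a 1,3-dipolar cycloaddition of an azomethine ylide to an alkene: -43.0 kcal/mol, 27%; this step's own class, 90 steps: -23.2 kcal/mol, 40%; 34 steps of the kind a Nazarov cyclisation: -2.8 kcal/mol, 45%. Within one point of the median of this step's class: there lie eight of ten or more of its steps, and so much a next step of the class has to allow for. This step's barrier is better taken from ωB97M-V/def2-TZVP, which on the same geometries gives 34.7 kcal/mol. For steps of this kind ωB97M-V/def2-TZVP puts the reaction energy about 10 kcal/mol lower than B3LYP-D3(BJ)/def2-SVP does, which would make it about -34 kcal/mol for this step. At ωB97M-V/def2-TZVP the median reaction energy for this step's class would be about -33 kcal/mol in place of -23.2 kcal/mol. At ωB97M-V/def2-TZVP the median reaction energy for the 1,3-dipolar cycloaddition of an azomethine ylide to an alkene would be about -52 kcal/mol in place of -43.0 kcal/mol.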